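Both paths start from the same pair of molecules, the diazo compound `c1ccc([CH:5]=[N+:4]=[N-:3])cc1` and the alkyne `C[C:9]#[C:8]c1ccoc1`. Read the labels with me. C5 carries the phenyl ring and one hydrogen, N4 stands between C5 and N3, and N3 is the terminal nitrogen. On the alkyne, C9 carries the methyl group and C8 carries the furan ring.

What else do the paths share? In each, two bonds form in the same step, and a ring of five atoms closes. In both products C5-N4 drops to a single bond, and C8-C9 is drawn as a double bond of the ring.

Where, then, is the fork? You find it by asking which alkyne carbon meets which end of the diazo unit. Path 2 is drawn as `c1ccc([CH:5]=[N+:4]=[N-:3])cc1.C[C:9]#[C:8]c1ccoc1>>C[C:9]1=[C:8](c2ccoc2)[C@H:5](c2ccccc2)[N:4]=[N:3]1`. Its new bonds are C5-C8 and N3-C9: the carbon with the phenyl ring is bonded to the carbon with the furan ring, and the methyl-bearing C9 is bonded to N3. Path 1 is drawn as `c1ccc([CH:5]=[N+:4]=[N-:3])cc1.C[C:9]#[C:8]c1ccoc1>>C[C:9]1=[C:8](c2ccoc2)[N:3]=[N:4][C@H:5]1c1ccccc1`. Here the new bonds are C5-C9 and N3-C8, and the furan-bearing C8 ends up on N3.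

That leaves you with open questions. How far have these bonds come at each transition state? How high is each barrier? Does either path stand apart?

A word on terms: bond orders are Wiberg bond orders in the IAO basis and charges are IAO charges, at B3LYP-D3(BJ)/def2-SVP. Take path 2 now. The optimised structure has C5-C8 at 2.30 Å and N3-C9 at 2.20 Å at the transition state of path 2. Turn to path 1, where the calculation finds C5-C9 at 2.26 Å and N3-C8 at 2.29 Å at the transition state of path 1. In each, the reacting atoms form a ring of five atoms. How far along are they? The transition state is early in both paths.

Now the heights. For all that comes next, unless something else is named, barriers are counted from the separated molecules and given in electronic energy, in the gas phase, at ωB97M-V/def2-TZVP//B3LYP-D3(BJ)/def2-SVP. Set side by side, the barrier in electronic energy above the separated molecules at ωB97M-V/def2-TZVP//B3LYP-D3(BJ)/def2-SVP in the gas phase on path 1, 18.4 kcal/mol, and that on path 2, 17.5 kcal/mol, are about the same. Written as a gap, the barrier in electronic energy above the separated molecules at ωB97M-V/def2-TZVP//B3LYP-D3(BJ)/def2-SVP in the gas phase of path 2 and that of path 1 lie 0.9 kcal/mol apart, which counts as about the same. On these barriers, path 2 and path 1 lie too close to name a winner.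

And the two products? The reaction energy in electronic energy between the separate, relaxed molecules of the two sides at ωB97M-V/def2-TZVP//B3LYP-D3(BJ)/def2-SVP in the gas phase on path 1, -53.0 kcal/mol, and that on path 2, -53.8 kcal/mol, are about the same.

What can you read from the charges at the transition states? The two paths are about the same in the charge on C5 and the charge on N3, all at the transition state. The alkyne carbons are the atoms to read next. Path 1 has C9 with a charge of -0.06 e at the transition state of path 1 and C8 with a charge of -0.09 e. Path 2 has C8 with a charge of -0.09 e at the transition state of path 2 and C9 with a charge of -0.04 e.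

Last, read the barriers from the level used for the geometries: the barrier in electronic energy above the separated molecules at B3LYP-D3(BJ)/def2-SVP in the gas phase on path 1, 15.0 kcal/mol, and that on path 2, 14.2 kcal/mol, are about the same.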